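`C/[CH:9]=[N+:7]1/CCC(=O)[N-:4]1.C[N:8]=[CH2:2]`

We have two bonds to make on this board, C9-C2 and N4-N8, and the step as drawn reads `C/[CH:9]=[N+:7]1/CCC(=O)[N-:4]1.C[N:8]=[CH2:2]>>C[C@@H:9]1[N:7]2CCC(=O)[N:4]2[N:8](C)[CH2:2]1`. The step drawn here, read from left to right, is a 1,3-dipolar cycloaddition of an azomethine imine to an imine. This way round is one of two ways in which these two partners could add; calculation alone does not settle which way such partners take in an experiment.

Let us name the molecules before anything else: partner A is `C/[CH:9]=[N+:7]1/CCC(=O)[N-:4]1`, which bears N4, N7 and C9, and partner B is `[CH2:2]=[N:8]C`, which bears C2 and N8. No bond breaks outright in the drawing. C9-N7 drops to a single bond, and C2-N8 drops to a single bond. Now the neighbours of the reacting atoms. C9 carries a methyl group and one hydrogen, C2 is a methylene end, and N8 carries a methyl group. N4 bears the negative formal charge and stands next to the carbonyl group of the ring, while N7 bears the positive formal charge in that same ring.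

So we ask what lies between the two ends of the path. Is there an intermediate on the way, or a single passage? The path has a single stage. Its transition state has the endo shape. How long are the new contacts there? The optimised structure has C9-C2 at 1.85 Å and N4-N8 at 2.43 Å at the transition state. For comparison, we write beside them a C9-C2 distance of 1.54 Å at the product end of the path and an N4-N8 distance of 1.40 Å.

To count progress along the path, we note on the board that charges are IAO charges and bond orders are Wiberg bond orders in the IAO basis, at B3LYP-D3(BJ)/def2-SVP. Which of the two new bonds has come further? The calculation finds a bond order of 0.58 for C9-C2 at the transition state and a bond order of 0.26 for N4-N8. In terms of the whole journey, C9-C2 has covered 59% of the way to its product bond order, and N4-N8 has covered 26% of the way to its product bond order. Along the path N4-N8 lags behind C9-C2. We can also put a single figure on this, a synchronicity of 0.61 at the transition state. And the two drawn double bonds? Here we read a bond order of 1.21 for C9-N7 at the transition state and a bond order of 1.44 for C2-N8. Where does the saddle point lie between the two ends? The transition state is central, and the two forming bonds have made 43% of their change in bond order on average at the transition state.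

Which way does charge pass between the molecules? Partner A has given up 0.09 e of charge at the transition state, and partner B has taken up 0.09 e of charge at the transition state.

Now we turn to the energy, and we fix our terms: the setting, unless another is named: electronic energy, ωB97X-D/def2-TZVP//B3LYP-D3(BJ)/def2-SVP, the gas phase, with a barrier measured from the complex of the two partners. How high is the climb? The calculation gives the step a 30.5 kcal/mol barrier above the complex of the two partners, in electronic energy at ωB97X-D/def2-TZVP//B3LYP-D3(BJ)/def2-SVP in the gas phase. What does it cost to bend each partner into shape? The electronic distortion energy of partner B at B3LYP-D3(BJ)/def2-SVP in the gas phase, 17.2 kcal/mol, is smaller than that of partner A, 21.2 kcal/mol. Let us write the whole balance for the separated molecules on the board: the 21.2 kcal/mol of electronic energy to distort partner A, the 17.2 kcal/mol of electronic energy to distort partner B and the electronic interaction energy of -20.5 kcal/mol between them add up to the barrier of 17.9 kcal/mol in electronic energy above the separated molecules at B3LYP-D3(BJ)/def2-SVP in the gas phase. Where does the step end? The computed path closes with a reaction energy that comes to -3.0 kcal/mol between the minima at the two ends of the path, in electronic energy at ωB97X-D/def2-TZVP//B3LYP-D3(BJ)/def2-SVP in the gas phase.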